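As drawn in `Cl[C:1]1=[CH:8][CH:5]=[CH:6]CC1.N#C[C:4]#[CH:2]>>N#C[C:4]1=[CH:2][C@:1]2(Cl)CC[C@H:6]1[CH:5]=[CH:8]2`, a chlorine atom sits on C1, one end of the diene, and a cyano group sits on C4, one end of the alkyne. As drawn, from left to right, this step is a Diels-Alder reaction with an alkyne as the dienophile. The diene lies in a six-membered ring: double bonds C1-C8 and C5-C6 flank the single bond C8-C5, and two methylene groups link C6 to C1. C6, the other end of the diene, carries a hydrogen, and so does C2, the other end of the alkyne. Two bonds form, C1-C2 and C6-C4. C1-C8 and C5-C6 each drop to a single bond, and C8-C5 rises to a double bond. C2-C4 is a triple bond in the alkyne and a double bond in the product. New in the product is a bicyclic skeleton: C1 and C6 are bridgeheads joined by three two-carbon bridges, namely C2-C4, C8-C5 and the two methylene groups. The bridgehead C1 bears the chlorine and the bridgehead C6 a hydrogen, while C4, now an alkene carbon, bears the cyano group. Electronic energies in the gas phase, barriers from the separated molecules; both levels on geometries from B3LYP-D3(BJ)/def2-SVP. This step's barrier is 18.7 kcal/mol at M06-2X/def2-TZVP and 18.8 kcal/mol at ωB97M-V/def2-TZVP: it moves by +0.1 kcal/mol. The moves of 377 steps computed alike in its class have the median +0.2 kcal/mol; the middle eight tenths reach from -0.3 kcal/mol to +0.7 kcal/mol: this step lies inside that span. Little comes from the class's median move, +0.2 kcal/mol, so look to the allowance; for a next step of this class computed alike, add the class's median to its barrier at M06-2X/def2-TZVP and allow 0.5 kcal/mol either way for the barrier at ωB97M-V/def2-TZVP: no fewer than eight of ten counted steps lay within the allowance. By themselves this step's two barriers differ by 0.1 kcal/mol; adding the median gives 18.9 kcal/mol and leaves 0.1 kcal/mol: within the allowance. This step is itself among the 377 steps counted.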